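`C[C:8](=O)[O:5]/[C:4](C)=[CH:9]\[C:3](C)=[N:2]\c1ccoc1>>C[C:8](=O)[N:2](c1ccoc1)/[C:3](C)=[CH:9]\[C:4](C)=[O:5]`

`CC/[N:2]=[C:3](C)/[CH:9]=[C:4](/C)[O:5][C:8](C)=O>>CC[N:2](/[C:3](C)=[CH:9]\[C:4](C)=[O:5])[C:8](C)=O`

Taken from left to right as drawn, the one reaction is a 1,5-shift of an acyl group from oxygen to nitrogen and so is the other.

The single change between the two structures is the group on N2: a 3-furyl ring in the 3-furyl member, an ethyl group in the ethyl member. The rest of the drawing applies to both members. Each side is one uncharged molecule, and left and right have the same atoms. On the left-hand side, an acetyl group with its carbonyl carbon C8 sits on O5. From O5 a five-atom chain runs through C4, C9 and C3 to N2, with a methyl group on C4 and another on C3. O5 and N2 are the two ends of that chain. On the right-hand side, the acetyl group sits on N2 and O5 is a carbonyl oxygen on C4. N2-C8 forms and O5-C8 breaks. C3-C9 rises to a double bond, and C4-O5 rises to a double bond. N2-C3 drops to a single bond, and C9-C4 drops to a single bond. The changed group sits directly on N2 on both sides, so it stands on an atom whose bonds change, and it is next to C3 on both sides. On the right-hand side it is also next to C8. The atom bonded to N2 is a carbon of the five-membered ring in the 3-furyl member and a methylene carbon in the ethyl member. The other atoms of each group lie further off.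

Neither the kind of energy nor the level changes: each number is an electronic reaction energy at B3LYP-D3(BJ)/def2-SVP; reaction energies are ranked with their signs, the more negative being the lower, and not ranked at 1.0 kcal/mol or less apart; one definition serves both members: right-hand side less left-hand side, taken between the reactant and the product, each at its lowest located minimum; structures are not part of the comparison: reactants and products are the gas-phase ones in both media.

In the gas phase the 3-furyl member shows a reaction energy of -7.7 kcal/mol, the ethyl member one of -11.5 kcal/mol; the ethyl member's reaction energy is the lower of the two, by 3.8 kcal/mol.

The 3-furyl member's reaction energy in a conductor-like polarizable continuum model of acetonitrile amounts to -9.2 kcal/mol, the ethyl member's to -14.0 kcal/mol: the ethyl member is lower in reaction energy by 4.8 kcal/mol.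

The difference, the ethyl member's reaction energy less the 3-furyl member's, is itself a reaction energy: that of a formal exchange, the ethyl member's reaction run forwards and the 3-furyl member's run backwards.

From the gas phase to the conductor-like model of acetonitrile, -1.5 kcal/mol is the shift of the 3-furyl member's reaction energy and -2.5 kcal/mol that of the ethyl member's; the difference between the two changes by 1.0 kcal/mol, from -3.8 kcal/mol to -4.8 kcal/mol.

Within the class (168 counted pairs from 147 reactions), this change of medium shifts a reaction energy by 2.0 kcal/mol and the difference within a pair by 1.1 kcal/mol, median sizes; in eight pairs out of ten the difference changes by at most 2.2 kcal/mol; ranking is possible in the gas phase for 107 pairs: in the conductor-like model of acetonitrile the ranking comes out the same in 82, opposite in 2, too close to call in 23; this pair is part of that count.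

In the case of one more pair from this class, take the difference as it stands in the gas phase and use that value in the conductor-like model of acetonitrile: eight pairs out of ten stay within 2.2 kcal/mol; of the 107 ranked pairs the ranking survives in 82; the 1.1 kcal/mol of a difference compares with 2.0 kcal/mol for a reaction energy on its own: larger, though not double; whether the continuum model is right in itself, these counts do not say.

In this pair the difference changes by 1.0 kcal/mol, within the rule's 2.2 kcal/mol; the ranking is the same both times: the ethyl member lies lower in the gas phase and in the conductor-like model of acetonitrile.

How often such an estimate holds was counted on some computed cases of the class; for further cases it may hold less often.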